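Bonds to make and break in `C[C@:3]1([CH:6]=O)[CH:2]=[CH:7][CH:9]=[C:8]1[N+](=O)[O-]>>C[C:3]1=[CH:2][CH:7]=[CH:9][C@@:8]1([N+](=O)[O-])[CH:6]=O`: C6-C8 is the new bond, and C6-C3 breaks. The step drawn here, read from left to right, is a [1,5]-sigmatropic shift of an acyl group around a cyclopentadiene ring.

Start with the reactant. It has a five-membered carbon ring. The ring atoms, in order, are C3, C2, C7, C9 and C8, with C8 bonded back to C3. C3 is the one saturated ring carbon. It is a stereocentre with four different substituents: the methyl group, the formyl group, and the two ring neighbours C2 and C8. C6 is the formyl carbon, so it bears one hydrogen and a doubly bonded oxygen, and its remaining bond runs to C3. The ring has two double bonds, one between C2 and C7 and one between C9 and C8, with C9-C7 as the single bond linking them. C2, C7 and C9 each bear one hydrogen. C8 bears the nitro group, drawn with a formal plus on nitrogen and a formal minus on one oxygen, and no hydrogen.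

Now the changes. C3 and C8 are bonded to each other, so C6 swaps one ring carbon for its direct neighbour, and it keeps its hydrogen and its oxygen. Four of the five ring bonds change order. C3-C2 rises to a double bond, C7-C2 drops to a single bond, C9-C7 rises to a double bond, and C8-C9 drops to a single bond. The bond between C3 and C8 is single on both sides of the arrow. The methyl group stays on C3, the nitro group stays on C8, and no hydrogen changes its atom.

What is new in the product: C8 is the saturated ring carbon, a stereocentre bearing both the nitro group and the formyl group, and C3 is a doubly bonded ring carbon bearing the methyl group alone.

Both barriers count from the reactant at its lowest located minimum, at B3LYP-D3(BJ)/def2-SVP, with geometries and harmonic frequencies of that level, as an ideal gas at 298.15 K and 1 atm; in this class one molecule passes through the saddle point. Added here are the changes in zero-point energy and thermal enthalpy and the entropy term, which is minus the temperature times the change in entropy. In electronic energy 16.8 kcal/mol, in free energy 16.7 kcal/mol: this reaction's correction comes to -0.1 kcal/mol. In the 145 reactions counted for this class the median correction is -0.6 kcal/mol, four in five from -1.4 kcal/mol to +0.1 kcal/mol; here it lies inside that range. A margin of 0.8 kcal/mol around the electronic barrier less 0.6 kcal/mol took in at least four in five of these reactions: keep it for a further reaction. Here: 16.8 kcal/mol less 0.6 kcal/mol leaves 16.2 kcal/mol, against 16.7 kcal/mol computed: 0.5 kcal/mol apart, inside the margin.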